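`[Rh+2:5]<-1<-2<-3<-4([O:2]C(=[O:4])C(C)(C)C)(<-[c-]5([c]4([c]1([c]3(C)[c]25C)C)C)C)<-[n:6]1c(nnc2C(C)(C)CSCC(C)(C)c12)-c1[cH:1]cccn1`

On both sides of the step, Rh5 holds N6 of the triazine ring, O2 of the carboxyl group and the methylated carbon ring, and the sulfur-bearing ring fused to the triazine stays intact. The step is drawn here: `[Rh+2:5]<-1<-2<-3<-4([O:2]C(=[O:4])C(C)(C)C)(<-[c-]5([c]4([c]1([c]3(C)[c]25C)C)C)C)<-[n:6]1c(nnc2C(C)(C)CSCC(C)(C)c12)-c1[cH:1]cccn1>>[Rh+2:5]<-1<-2<-3<-45(<-[c]6([c]4(C)[c]1(C)[c-]3([c]26C)C)C)(<-[O:2]=C([OH:4])C(C)(C)C)<-[n:6]1c2c(nnc1-c1nccc[c:1]15)C(C)(CSCC2(C)C)C`

What happens here is a carbon-hydrogen cleavage at rhodium in which a bound carboxylate takes the hydrogen. At the start Rh5 carries pentamethylcyclopentadienyl and pivalate. The source of the energies and structures is a neural network potential named OrbMol v2. In the drawing Rh5-C1 and H1-O4 form while C1-H1 breaks. The drawing leaves it out, but at the start C1 is in contact with Rh5. Arrows in the drawing mark atoms through which ligands lend electrons to the metal, and arrows from neighbouring carbons stand together for one side-on hold. The pyridine ring sits on the triazine carbon next to N6, and C1 is the pyridine carbon beside that junction, on the side away from the pyridine nitrogen. The seven-membered ring holding sulfur carries two carbons with paired methyl groups, and one of these is bonded to the triazine carbon beside N6. The new bond closes a five-membered ring of Rh5, N6, the triazine carbon, the pyridine junction carbon and C1. In the final form O2 is a carbonyl oxygen on the metal, and O4 carries the former H1. The whole holds a single positive charge overall, and no counterion was included. The start is the form with one arm of the carboxylate free, and the cost of getting there from the chelate is not counted.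

The forecaster, given a note on the starting form, the drawing and the kind of step but no number, took the metal for a crowded half-sandwich rhodium cation whose ring donated strongly, stayed passive and filled much of the space. It judged O4, free on a pivalate held through O2 only, to be strongly basic and, with the cationic charge in the gas phase, an eager acceptor of hydrogen. It saw the methyl groups beside N6 pressing against the ring methyls, a strain present at the start that it thought likely to persist or worsen as the metal ring closed and the biaryl unit was forced flat. Because C1 already touched Rh5, it held that much of the rotation and preorganisation cost had been paid in the starting minimum, and with a fairly acidic pyridine carbon-hydrogen bond and the ring nitrogen facing away from the metal, it foresaw a moderate concerted barrier, slightly raised by strain. For the product it weighed a strong rhodium-aryl bond and a neutral acid held through its carbonyl, with its hydroxyl still free to form a hydrogen bond nearby, against the lost anionic oxygen donor and carbon-hydrogen bond, and it placed the end slightly uphill. It pictured a saddle point fairly late for metal-carbon contact, with hydrogen transfer roughly midway.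

The calculated geometries come first. Rh5-C1 passes from 2.65 Å through 2.21 Å at the saddle to 2.02 Å. For Rh5-C1 in the transition structure the guess came to 2.22 Å, 0.01 Å too long. In the reactant form C1-H1 is 1.08 Å, at the transition state 1.31 Å. On C1-H1 in the transition structure the forecaster said 1.34 Å, which is 0.03 Å too long. At the transition state H1-O4 is 1.33 Å, in the product form 0.98 Å, and the angle C1-H1-O4 measures 164° at the saddle point. In the reactant form Rh5-O2 is 2.04 Å, at the transition state 2.09 Å, in the product form 2.17 Å, and Rh5-N6 is 2.27 Å in the reactant form, 2.25 Å in the transition structure and 2.24 Å in the product form. At the transition state the angle O2-Rh5-C1 comes to 98°, and the angle N6-Rh5-C1 runs from 77° in the transition structure to 79° in the product form.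

The energies follow. OrbMol v2 imitates ωB97M-V/def2-TZVPD; a small network taught at that level on like steps corrected its electronic energies. The electronic energies contain no zero-point energy, and a hydrogen moves in this step. Counting starts at the first minimum, with gas-phase electronic energy. The calculation yields a 13.1 kcal/mol barrier. A single initial conformer stands behind the barrier. On the barrier the forecaster gave 14.0 kcal/mol, which is 0.9 kcal/mol too high. Counted from the start, the final form is 3.9 kcal/mol lower, and the same path gives 17.0 kcal/mol for the reverse step. For the end minus the start the forecast stood at 2.0 kcal/mol, 5.9 kcal/mol too high.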